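The forecaster's first thought on seeing the structures was of the small molecule with the triple bond: it would offer no strong push from any donor or acceptor group.

The step as drawn is `Clc1ccc([N:2]=[N+:9]=[N-:8])cc1.[CH:6]#[CH:3]>>Clc1ccc(-[n:2]2[n:9][n:8][cH:3][cH:6]2)cc1`. The step drawn here, read from left to right, is a 1,3-dipolar cycloaddition of an azide to an alkyne. Partner A is `[N-:8]=[N+:9]=[N:2]c1ccc(Cl)cc1`, which bears N2, N8 and N9, and partner B is `[CH:6]#[CH:3]`, which bears C3 and C6. N2 carries the aryl ring, N8 is the free end of the chain and N9 stands between them. Two bonds form, N2-C6 and N8-C3. The product holds a five-membered ring.

How high should the climb be? The forecaster reasoned that the barrier would come mainly from the cost of bending the two linear partners toward the transition state. It judged the chlorine on the ring too remote to change that barrier by much. It expected a sluggish step and put a figure on the barrier above the complex of the two partners.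

Where should the two new bonds stand at the transition state? The forecaster mistook N8, with its freer approach, for the more nucleophilic end of the chain, which in an azide is the substituted nitrogen, here N2. It expected N8-C3 to be the shorter bond for that reason. The forecaster argued that the aryl ring and what it wrongly took to be a lower electron density on N2, in fact the more electron-rich end, would keep N2-C6 the longer of the two. It then guessed a length for each bond.

Would the transition state look like the start or like the end of the path? The forecaster reasoned that the step would be strongly exothermic, with a new ring and two new sigma bonds as the gain. It concluded that the transition state should resemble the reactants and lie early.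

How high is the climb in the calculation? Here the level is M06-2X/def2-TZVP//B3LYP-D3(BJ)/def2-SVP in the gas phase, energies are told in enthalpy and a barrier is measured from the complex of the two partners, save where something else is named. Across the whole step the calculation reports a -64.2 kcal/mol reaction energy in enthalpy between the minima at the two ends of the path at M06-2X/def2-TZVP//B3LYP-D3(BJ)/def2-SVP in the gas phase. For the climb itself it gives a barrier of 23.9 kcal/mol in enthalpy above the complex of the two partners at M06-2X/def2-TZVP//B3LYP-D3(BJ)/def2-SVP in the gas phase. The blind forecast of 25.0 kcal/mol for the barrier in enthalpy above the complex of the two partners at M06-2X/def2-TZVP//B3LYP-D3(BJ)/def2-SVP in the gas phase turned out 1.1 kcal/mol too high, which counts as a hit.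

Where do the new bonds stand? The optimised transition state has N8-C3 measuring 2.14 Å at the transition state. The forecast of 2.15 Å for N8-C3 turned out 0.01 Å too long, which counts as a hit. The same structure has N2-C6 measuring 2.21 Å. The forecast of 2.30 Å for N2-C6 turned out 0.09 Å too long, which counts as a hit. The finished ring has N2-C6 measuring 1.36 Å at the product end of the path and N8-C3 measuring 1.36 Å.

What motion carries the system across the top? The transition state has a single imaginary frequency of 426i cm-1. N8-C3 makes up 67% of the stretching of the two forming bonds in the imaginary mode, and N2-C6 makes up 33% of the stretching of the two forming bonds in the imaginary mode.

Which way does charge go between the partners? By bond order is meant the Wiberg bond order in the IAO basis, by charge the IAO charge, at B3LYP-D3(BJ)/def2-SVP. Among the frontier orbitals, the gap from the HOMO of partner A to the LUMO of partner B at B3LYP-D3(BJ)/def2-SVP, 7.3 eV, is larger than the gap from the HOMO of partner B to the LUMO of partner A at B3LYP-D3(BJ)/def2-SVP, 6.6 eV. As for the charge itself, partner A has taken up 0.03 e of charge at the transition state, and partner B has given up 0.03 e of charge at the transition state.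

How far have the bonds come at the top of the climb? The computed structure has an N8-C3 bond order of 0.32 at the transition state and an N2-C6 bond order of 0.27. Inside the two partners the transition state has a C6-C3 bond order of 2.61 and an N9-N8 bond order of 2.12. N8-C3 has covered 24% of the way to its product bond order, and N2-C6 has covered 22% of the way to its product bond order. On average the two forming bonds stand at 23% of their change in bond order. Along the path the bonds change in one stage. The blind forecast that the transition state would be early holds: this is an early transition state.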